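Let us start with what stands on the board. In `CC[CH:8]=[C:6]=O` an ethyl group sits on C8, and C8 is joined by a double bond to C6, which bears the oxygen. In `O=[C:7]=[CH:9]Br` a bromine sits on C9, and C9 is joined by a double bond to C7, which bears the other oxygen. Each molecule has a hydrogen and one substituent on its terminal carbon, and only an oxygen on its central carbon.

Now we mark the bonds. Two bonds form, C8-C7 and C6-C9, each joining the central carbon of one molecule to the terminal carbon of the other. C8-C6 drops to a single bond, and C9-C7 drops to a single bond as well. The molecule on the right holds a four-membered ring with its two carbonyl groups across from each other.

As drawn, from left to right, this step is a [2+2] cycloaddition of two ketenes to a cyclobutane-1,3-dione.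

What should we look for before we open the calculation? The forecaster reasoned that the central carbons C6 and C7 would be the electrophilic sites and that the terminal carbons C8 and C9 would be the nucleophilic ones. It reasoned that the ethyl group would push electron density onto C8 and make it the better of the two nucleophiles. The forecaster expected the bromine to withdraw density from C9 and to sharpen the electrophilicity of C7. It concluded that the natural first contact would be C8 attacking C7, with the best nucleophile meeting the best electrophile. The forecaster thought that C6-C9 could close only once the first bond had built up charge near C9 and at C6. It expected a path in two stages: bond formation into a zwitterion-like region, then ring closure. The forecaster judged that the transition state would be central. For the height of the barrier, the forecaster assumed that the substitution on the two partners should lower it somewhat. It also thought that the loss of cumulene conjugation and the twist into an orthogonal approach should still cost energy.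

Now we open the calculation and fix our terms. The level is B3LYP-D3(BJ)/def2-SVP in the gas phase and the energies are given in electronic energy, unless something else is named; a barrier is counted from the complex of the two partners. By bond order is meant the Wiberg bond order in the IAO basis, by charge the IAO charge.

We begin our walk at a stop on the climb and look at the two pairs of carbons that the ring needs. 25% into the stretch of the path in which the bonds change, the electronic energy at B3LYP-D3(BJ)/def2-SVP in the gas phase stands at 13.0 kcal/mol above the complex of the two partners; C8-C7 is 1.85 Å long (bond order 0.50), C6-C9 is 2.79 Å long (0.05).

Next we ask for the top of the climb. Where does the transition state lie? The transition state comes at 32% of the stretch of the path in which the bonds change. The calculation puts the top at a 13.6 kcal/mol barrier in electronic energy above the complex of the two partners at B3LYP-D3(BJ)/def2-SVP in the gas phase. Beside it stands a 15.5 kcal/mol barrier in electronic energy above the complex of the two partners at ωB97M-V/def2-TZVP//B3LYP-D3(BJ)/def2-SVP in the gas phase. The blind forecast of 24.0 kcal/mol for the barrier in electronic energy above the complex of the two partners at B3LYP-D3(BJ)/def2-SVP in the gas phase was 10.4 kcal/mol too high. On its place along the path, the blind forecast that the transition state would be central holds: judged by how far the bond changes have come, the transition state is central.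

Do the two new bonds change at once or one after the other? We take each bond in turn. C8-C7 reaches half of its change at 24% of the stretch of the path in which the bonds change; C6-C9 reaches half of its change at 55% of that stretch. C8-C7 is further along than C6-C9 at the transition state. The sequence: the blind forecast that C8-C7 would change before C6-C9 along the path holds: along the path C6-C9 lags behind C8-C7. And the overall shape of the path? The forecast that the path would run in two stages does not hold: the path has a single stage.

Now we go over the saddle and read the same two pairs of carbons at the last stop on our board. 99% into the stretch of the path in which the bonds change, the electronic energy at B3LYP-D3(BJ)/def2-SVP in the gas phase stands at 12.0 kcal/mol below the complex of the two partners; C8-C7 is 1.54 Å long (bond order 0.91), C6-C9 is 1.63 Å long (0.85). The point at 99% of that stretch is not the path's end: its energy stands 14.8 kcal/mol above the minimum at the product end of the path. The step comes out with a reaction energy of -26.8 kcal/mol in electronic energy between the minima at the two ends of the path at B3LYP-D3(BJ)/def2-SVP in the gas phase.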